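`CC[N+:1](=[CH2:6])[O-:4].FC(F)(F)[N:9]=[CH2:5]`

The ring in which the bonds change has five atoms: N1, C6 and O4 from the nitrone, C5 and N9 from the imine. The step as drawn is `CC[N+:1](=[CH2:6])[O-:4].FC(F)(F)[N:9]=[CH2:5]>>CC[N:1]1[CH2:6][CH2:5][N:9](C(F)(F)F)[O:4]1`. The step drawn here, read from left to right, is a 1,3-dipolar cycloaddition of a nitrone to an imine. This way round is computed here as a rival to the other one; whether partners of these two kinds take it in an experiment is not said here.

Read the structures atom by atom. N1 carries the ethyl group and the formal positive charge, with a double bond to C6 and a single bond to O4, which carries the formal negative charge. N9 carries the trifluoromethyl group and has a double bond to C5. C6 and C5 are both methylene ends. In the drawn product N1 is neutral and all five atoms stand in one ring, joined by single bonds. C6-C5 forms between the two methylene ends, and O4-N9 closes the ring, joining the oxygen of the nitrone to the nitrogen of the imine. C6-N1 drops to a single bond, and so does C5-N9. The transition state is endo: the trifluoromethyl group on N9, the imine's nitrogen, points to the side of the dipole's middle atom, N1.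

Distances, bond orders and energies now trace the path. Charges are IAO charges and bond orders are Wiberg bond orders in the IAO basis. The level is B3LYP-D3(BJ)/def2-SVP in the gas phase and the energies are given in electronic energy, unless something else is named; a barrier is counted from the complex of the two partners. The atoms to watch along the path are C6 and C5, and O4 and N9. At 1% of the stretch of the path in which the bonds change the electronic energy at B3LYP-D3(BJ)/def2-SVP in the gas phase is 7.0 kcal/mol above the complex of the two partners, with C6-C5 at 2.67 Å (bond order 0.08), O4-N9 at 2.66 Å (0.04).

Where on this stretch does the transition state lie? The transition state comes at 45% of the stretch of the path in which the bonds change.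

How high is it? The calculation gives a 17.0 kcal/mol barrier in electronic energy above the complex of the two partners at B3LYP-D3(BJ)/def2-SVP in the gas phase. Beside it stands a 21.9 kcal/mol barrier in electronic energy above the complex of the two partners at ωB97M-V/def2-TZVP//B3LYP-D3(BJ)/def2-SVP in the gas phase.

Now back to the same atoms, C6 and C5, O4 and N9, at the saddle point. At 45% of the stretch of the path in which the bonds change the electronic energy at B3LYP-D3(BJ)/def2-SVP in the gas phase is 17.0 kcal/mol above the complex of the two partners, with C6-C5 at 1.87 Å (bond order 0.58), O4-N9 at 2.38 Å (0.23). At 45% of that stretch the path is not yet at its end: the energy there lies 8.1 kcal/mol above the minimum at the product end of the path. The calculation then has a reaction energy in electronic energy between the minima at the two ends of the path at B3LYP-D3(BJ)/def2-SVP in the gas phase that comes to 8.9 kcal/mol.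

Which of the two new bonds has come further at the transition state? At the transition state, O4-N9 is less advanced than C6-C5.

How far have the two forming bonds come there? The two forming bonds have made 41% of their change in bond order at the transition state, on average: by that measure (under 40% early, over 60% late) it is central; where it lies on the way, in per cent of the stretch, is another measure.

Do C6-C5 and O4-N9 change together or one after the other? Along the path C6-C5 changes before O4-N9. C6-C5 is half changed at 41% of the stretch of the path in which the bonds change, and O4-N9 is half changed at 73% of that stretch. The path has a single stage.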